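I start with what is drawn. One molecule is `COC(=O)[N-:2][N+:3](C)=[CH2:4]`. N2 carries the negative charge and a methoxycarbonyl group. N3, next to it, carries the positive charge and a methyl group. C4 is a methylene end, double-bonded to N3. So the three atoms N2, N3 and C4 make up the dipole, with N3 as its middle atom. The other molecule is `CC(=O)[C:1](C)=[CH2:7]`. C1 carries a methyl group and an acetyl group. C7 is a methylene end, double-bonded to C1. The product as drawn is `COC(=O)[N:2]1[N:3](C)[CH2:4][CH2:7][C@:1]1(C)C(C)=O`. It holds a five-membered ring. The step drawn here, read from left to right, is a 1,3-dipolar cycloaddition of an azomethine imine to an alkene.

Now I read the changes off the drawing. Two bonds form. C4-C7 forms between the two methylene ends. N2-C1 forms between the nitrogen with the methoxycarbonyl group and the carbon with the acetyl group. C4-N3 drops to a single bond. C7-C1 drops to a single bond. In the ring, C1 carries N2, C7, its methyl group and its acetyl group. N3 keeps its methyl group, and N2 keeps its methoxycarbonyl group. The transition state in the calculation is endo, with the carbonyl of the acetyl group s-cis to the C7-C1 double bond. That settles the structures. Now I need the path.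

Read every energy as electronic energy at B3LYP-D3(BJ)/def2-SVP in the gas phase unless the sentence names something else, and every barrier as measured from the complex of the two partners. For the bonds, by bond order is meant the Wiberg bond order in the IAO basis.

I keep my eye on C4-C7 and N2-C1. 25% into the stretch of the path in which the bonds change, the electronic energy at B3LYP-D3(BJ)/def2-SVP in the gas phase stands at 4.4 kcal/mol above the complex of the two partners; C4-C7 is 2.27 Å long (bond order 0.28), N2-C1 is 2.46 Å long (0.14).

I move on to the saddle point. Where does the transition state lie? The transition state comes at 31% of the stretch of the path in which the bonds change. How high does it stand? The calculation gives a 4.7 kcal/mol barrier in electronic energy above the complex of the two partners at B3LYP-D3(BJ)/def2-SVP in the gas phase. Beside it stands an 8.6 kcal/mol barrier in electronic energy above the complex of the two partners at ωB97M-V/def2-TZVP//B3LYP-D3(BJ)/def2-SVP in the gas phase. How far have the two forming bonds come there? At the transition state the two forming bonds stand, on average, at 27% of their change in bond order; under 40% counts as early and over 60% as late, so it is early; the per cent of the stretch measures something else, the place on the way.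

Next I take C4-C7 and N2-C1 as a pair. Do they change together or one after the other? Along the path N2-C1 lags behind C4-C7. By what point has each of them made half of its change? C4-C7 has made half of its change by 38% of the stretch of the path in which the bonds change. N2-C1 has made half of its change by 66% of that stretch.

I go back to the same two bonds once more, C4-C7 and N2-C1. 97% into the stretch of the path in which the bonds change, the electronic energy at B3LYP-D3(BJ)/def2-SVP in the gas phase stands at 24.7 kcal/mol below the complex of the two partners; C4-C7 is 1.55 Å long (bond order 0.97), N2-C1 is 1.65 Å long (0.82).

At 97% of that stretch the path is not yet at its end: the energy there lies 14.2 kcal/mol above the minimum at the product end of the path. The calculation gives a reaction energy in electronic energy between the minima at the two ends of the path at B3LYP-D3(BJ)/def2-SVP in the gas phase that comes to -38.9 kcal/mol.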